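The question is how high the barrier of the reaction `N=[C:6]=[N:7][CH:3]=[CH2:1].C=[CH2:8]>>[H]/N=[C:6](/[N:7]=[CH:3]\[CH3:1])[CH:8]=C` stands at three levels of theory, and how far the numbers differ from level to level.

Two bonds have to form, C1-H8 and C6-C8, and one has to break, C8-H8. H8 moves from C8 of ethene to C1, the terminal carbon of the vinyl group, and C8 becomes attached to C6, the carbon between the two nitrogen atoms. In the same step C6-N7 drops to a single bond, C3-N7 rises to a double bond and C1-C3 drops to a single bond. The product carries a vinyl group on C6 and a methyl group on C3. At the saddle point the reacting atoms C1, C3, N7, C6, C8 and H8 form a ring of six atoms.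

That saddle point and the minima on both sides were optimised at B3LYP-D3(BJ)/def2-SVP in the gas phase; every other level here is a single point on those structures. How high is the barrier at the level of the optimisation? What do the other two levels give for this saddle point? How large is each shift?

The level is B3LYP-D3(BJ)/def2-SVP in the gas phase and the energies are given in electronic energy, unless something else is named; a barrier is counted from the separated molecules. The step has a barrier of 38.0 kcal/mol in electronic energy above the separated molecules at B3LYP-D3(BJ)/def2-SVP in the gas phase.

Single points on these structures give a barrier of 44.0 kcal/mol in electronic energy above the separated molecules at B3LYP/def2-SVP//B3LYP-D3(BJ)/def2-SVP in the gas phase. The third level gives a barrier of 45.8 kcal/mol in electronic energy above the separated molecules at ωB97M-V/def2-TZVP//B3LYP-D3(BJ)/def2-SVP in the gas phase.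

Now for the shifts. At B3LYP-D3(BJ)/def2-SVP, in electronic energy, the D3(BJ) dispersion term lowers the barrier, counted from the separated molecules, by 6.1 kcal/mol. For the third level, in electronic energy in the gas phase, the change from B3LYP-D3(BJ)/def2-SVP to ωB97M-V/def2-TZVP//B3LYP-D3(BJ)/def2-SVP raises the barrier, counted from the separated molecules, by 7.8 kcal/mol.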